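`C[C:2]1=[CH:9]CC[CH:7]=[CH:4]1.N#C[C:3]#[C:1]C#N`

Two new bonds have to be made, C9-C3 and C7-C1. No bond has to be broken outright: C9-C2 and C4-C7 drop to single bonds, C2-C4 rises to a double bond, and C3-C1 drops from a triple to a double bond. The step drawn here, read from left to right, is a Diels-Alder reaction with an alkyne as the dienophile. The diene is the ring `C[C:2]1=[CH:9]CC[CH:7]=[CH:4]1`, with its methyl group on C2 and the four atoms C9, C2, C4 and C7 as the conjugated stretch; the alkyne `N#C[C:3]#[C:1]C#N` carries one cyano group on C3 and one on C1. In the product `C[C:2]1=[CH:4][C@@H:7]2CC[C@H:9]1[C:3](C#N)=[C:1]2C#N`, C7 and C9 are bridgehead atoms joined by three two-carbon bridges: the pair of methylene groups from the starting ring, the C2-C4 unit and the C3-C1 unit. At the saddle point, the reacting atoms form a ring of six atoms. That saddle point and the minima on both sides were optimised at B3LYP-D3(BJ)/def2-SVP in gas phase; every other level named below is a single point on those geometries.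

How high does the barrier stand at the geometry's own level? How far does its value differ at each of the other levels, and how far does the reaction energy differ? Barriers are counted from the separated molecules; unless something else is named they are given in electronic energy, in the gas phase, at B3LYP-D3(BJ)/def2-SVP.

The other levels open with the one that shares the density functional of the optimisation and carries a different basis set. Going from B3LYP-D3(BJ)/def2-SVP to B3LYP-D3(BJ)/6-31G(d)//B3LYP-D3(BJ)/def2-SVP, in electronic energy in the gas phase, lowers the barrier, counted from the separated molecules, by 1.5 kcal/mol. Next comes a second density functional, with two basis sets. Going from B3LYP-D3(BJ)/def2-SVP to M06-2X/6-311+G(d,p)//B3LYP-D3(BJ)/def2-SVP, in electronic energy in the gas phase, raises the barrier, counted from the separated molecules, by 3.6 kcal/mol. On the second basis set of that pair, going from B3LYP-D3(BJ)/def2-SVP to M06-2X/def2-TZVP//B3LYP-D3(BJ)/def2-SVP, in electronic energy in the gas phase, raises the barrier, counted from the separated molecules, by 5.3 kcal/mol. A third density functional also appears with two basis sets. With the basis set of the optimisation, going from B3LYP-D3(BJ)/def2-SVP to ωB97X-D/def2-SVP//B3LYP-D3(BJ)/def2-SVP, in electronic energy in the gas phase, raises the barrier, counted from the separated molecules, by 4.4 kcal/mol. With the other basis set, going from B3LYP-D3(BJ)/def2-SVP to ωB97X-D/def2-TZVP//B3LYP-D3(BJ)/def2-SVP, in electronic energy in the gas phase, raises the barrier, counted from the separated molecules, by 6.5 kcal/mol.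

Now the barriers themselves, in the same order of levels, with the geometry's own level at the head. With the saddle point and the minima on both sides kept as optimised at B3LYP-D3(BJ)/def2-SVP, the barrier in electronic energy above the separated molecules in the gas phase comes to 8.0 kcal/mol at B3LYP-D3(BJ)/def2-SVP, 6.5 kcal/mol at B3LYP-D3(BJ)/6-31G(d), 11.6 kcal/mol at M06-2X/6-311+G(d,p), 13.3 kcal/mol at M06-2X/def2-TZVP, 12.5 kcal/mol at ωB97X-D/def2-SVP and 14.6 kcal/mol at ωB97X-D/def2-TZVP.

The reaction energies connect the two separate reactants with the relaxed product. The two levels that share the density functional of the optimisation yield a -57.7 kcal/mol reaction energy in electronic energy between the separate, relaxed molecules of the two sides at B3LYP-D3(BJ)/def2-SVP in the gas phase and a -58.6 kcal/mol reaction energy in electronic energy between the separate, relaxed molecules of the two sides at B3LYP-D3(BJ)/6-31G(d)//B3LYP-D3(BJ)/def2-SVP in the gas phase. The second density functional yields a -59.9 kcal/mol reaction energy in electronic energy between the separate, relaxed molecules of the two sides at M06-2X/6-311+G(d,p)//B3LYP-D3(BJ)/def2-SVP in the gas phase and a -57.6 kcal/mol reaction energy in electronic energy between the separate, relaxed molecules of the two sides at M06-2X/def2-TZVP//B3LYP-D3(BJ)/def2-SVP in the gas phase. The two single points of the third density functional yield a -65.6 kcal/mol reaction energy in electronic energy between the separate, relaxed molecules of the two sides at ωB97X-D/def2-SVP//B3LYP-D3(BJ)/def2-SVP in the gas phase and a -60.1 kcal/mol reaction energy in electronic energy between the separate, relaxed molecules of the two sides at ωB97X-D/def2-TZVP//B3LYP-D3(BJ)/def2-SVP in the gas phase.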